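Which bonds have to be made and broken between the labelled atoms in `C[C:9](=[CH2:8])[CH-:2][N+:5](c1ccc(Cl)cc1)=[CH2:4]>>C[C:9]1=[CH:2][N:5](c2ccc(Cl)cc2)[CH2:4][CH2:8]1`?

The step drawn here, read from left to right, is a 1,5-electrocyclisation of a C-vinyl azomethine ylide.

C4-C8 forms, joining the two methylene ends of the chain. No bond breaks as drawn: C9-C8 drops to a single bond, N5-C4 drops to a single bond, and C2-C9 rises to a double bond.

On the left stands an open chain with two formal charges. N5 carries the positive charge, a phenyl ring with chlorine para to the nitrogen, and a double bond to the methylene carbon C4. N5 is also joined to C2, which carries one hydrogen and the negative charge. C2 is joined to C9, and C9 bears a methyl group and a double bond to the methylene carbon C8.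

On the right stands a neutral molecule with no formal charges, a five-membered ring of four carbons and one nitrogen, with one carbon-carbon double bond in it. Each end of the new bond, C4 and C8, carries two hydrogens and no further group. At C9, the methyl group sits on a carbon of the ring double bond.

Each reaction energy is taken between the reactant and the product, each at its lowest located minimum; all energies are electronic energies in the gas phase; one set of geometries, optimised at B3LYP-D3(BJ)/def2-SVP, serves both levels. This step's reaction energy reads -45.9 kcal/mol at B3LYP-D3(BJ)/def2-SVP and -49.8 kcal/mol at ωB97M-V/def2-TZVP, a shift of -3.9 kcal/mol. For this class (124 counted steps), shifts run from -8.1 kcal/mol to -3.9 kcal/mol in eight cases of ten, with a median of -6.4 kcal/mol; among those counted, this step lies at the upper end of that span. With a further step of this class in hand, take 6.4 kcal/mol off its reaction energy at B3LYP-D3(BJ)/def2-SVP to estimate the one at ωB97M-V/def2-TZVP, with a margin of 2.5 kcal/mol, as far as that span reaches from the median; the margin is on the shift between the two levels alone, not on how accurate either level is. Worked on this step, -45.9 kcal/mol less 6.4 kcal/mol makes -52.3 kcal/mol; the calculation at ωB97M-V/def2-TZVP has -49.8 kcal/mol; the difference, 2.5 kcal/mol, is inside the margin.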